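Look at the aldehyde and at the carbon-hydrogen bond a few atoms away, and ask what the forecaster thought on seeing them. The forecaster pictured an addition of that bond across the carbonyl group within one molecule. Here is the step with its labels: `OC(O[CH2:2]O)[CH:6]=[O:7]>>OC1O[CH:2](O)[CH:6]1[OH:7]`. You can read the changes off the drawing. C2-H2 breaks, O7-H2 forms, C2-C6 forms, and the new carbon-carbon link closes a four-membered ring holding one oxygen in `OC1OC(O)C1O`.

How would such a step go? The forecaster reasoned that the oxygen substituents on C2 should make that carbon willing to give up its hydrogen. It reasoned that the aldehyde should be willing to take it. The forecaster judged the geometry to be the difficulty. It pictured C2, H2, O7 and C6 in a tight four-centre arrangement with poor overlap, and it expected a barrier of the kind that belongs to such additions. The forecaster thought that the oxygen substituents would soften this barrier by steadying the partial charges on C2 and O7. For the saddle point it expected the carbon-carbon contact to be advanced yet still stretched. The forecaster assumed that the bond from C2 to its hydrogen would be stretched as well. It reasoned that the small ring should make the product costly, and it concluded that the transition state should lie late.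

Now to the calculation, beginning with geometry. The reacting atoms form a ring of four atoms at the saddle point. Where does the new carbon-carbon contact stand? The optimised structure has C2-C6 measuring 1.94 Å at the transition state, against C2-C6 measuring 1.55 Å at the product end of the path. The blind forecast of 2.05 Å for C2-C6 at the transition state came out 0.11 Å too long, which counts as a hit.

Next the bond that has to go. It starts as C2-H2 measuring 1.10 Å at the reactant end of the path, and the saddle point shows C2-H2 measuring 1.59 Å at the transition state. On this length, the forecast of 1.45 Å for C2-H2 came out 0.14 Å too short, which counts as a hit. The hydrogen's new partner gives O7-H2 measuring 1.34 Å.

How far has each bond come? You need a convention here: bond orders are Wiberg bond orders in the IAO basis and charges are IAO charges, at B3LYP-D3(BJ)/def2-SVP. By that count, C2-H2 has made 83% of its change in bond order at the transition state. Then C2-C6 has made 46% of its change in bond order, and O7-H2 has made 27% of its change in bond order. As a mean, on average the three forming and breaking bonds stand at 52% of their change in bond order. As for where the saddle point lies on the path, the blind forecast that the transition state would be late does not hold: the saddle point is central.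

What about the hydrogen in flight? You find H2 with a charge of 0.13 e at the reactant end of the path and H2 with a charge of 0.38 e at the transition state. The oxygen that receives it goes from O7 with a charge of -0.37 e at the reactant end of the path to O7 with a charge of -0.61 e at the transition state.

That leaves the height of the climb, and you need to know how it is counted: barriers are counted from the minimum at the reactant end of the path; unless something else is named they are given in electronic energy, in the gas phase, at ωB97M-V/def2-TZVP//B3LYP-D3(BJ)/def2-SVP. In the calculation the two ends of the path are separated by a 2.3 kcal/mol reaction energy in electronic energy between the minima at the two ends of the path at ωB97M-V/def2-TZVP//B3LYP-D3(BJ)/def2-SVP in the gas phase. Between them the molecule meets a barrier in electronic energy above the minimum at the reactant end of the path at ωB97M-V/def2-TZVP//B3LYP-D3(BJ)/def2-SVP in the gas phase that comes to 86.8 kcal/mol. For that number, the blind forecast of 58.0 kcal/mol for the barrier in electronic energy above the minimum at the reactant end of the path at ωB97M-V/def2-TZVP//B3LYP-D3(BJ)/def2-SVP in the gas phase came out 28.8 kcal/mol too low.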